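`O=c1o[cH:2][cH:6][cH:8][c:7]1C(F)(F)F.c1ccc([C:3]#[CH:4])nc1>>O=C1O[C@H:2]2[CH:6]=[CH:8][C@:7]1(C(F)(F)F)[CH:4]=[C:3]2c1ccccn1`

`O=c1o[cH:2][cH:6][cH:8][c:7]1C(F)(F)F.[CH:4]#[CH:3]>>O=C1O[C@H:2]2[CH:6]=[CH:8][C@:7]1(C(F)(F)F)[CH:4]=[CH:3]2`

As drawn, from left to right, either reaction is a Diels-Alder reaction of a 2-pyrone with an alkyne.

The single change between the two structures lies in the alkyne: the 2-pyridyl member carries a 2-pyridyl group on C3, where the hydrogen member carries a hydrogen atom. That group is bonded through the ring carbon next to the pyridine nitrogen, and C3 is itself a reacting atom, one that gains a bond in the reaction. C4, the other alkyne carbon, bears a hydrogen atom in both members. The second partner is the same molecule in both reactions: a pyrone, a six-membered lactone ring of five carbons and one oxygen, with a trifluoromethyl group on the ring carbon next to the carbonyl carbon. That substituted carbon is C7. The diene of the pyrone runs through C7, C8, C6 and C2, and C2 is bonded to the ring oxygen. In both members, C7-C4 and C2-C3 form, and no bond breaks. C4-C3 becomes a double bond, C8-C6 rises to a double bond, and C7-C8 and C6-C2 drop to single bonds. Each product is a bridged bicyclic lactone with C2 and C7 as its bridgeheads. Three bridges link them: the ester unit, the alkene carbons C6 and C8, and the alkene carbons C3 and C4. C2 retains its hydrogen atom and C7 its trifluoromethyl group. In the product of the 2-pyridyl member, the 2-pyridyl group stands on the alkene carbon C3, next to the bridgehead C2.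

A barrier means, for both members, the height above the separated molecules; both media use one set of geometries, optimised in the gas phase; gaps of 1.0 kcal/mol or less are left uncalled; every barrier below is an electronic energy at B3LYP-D3(BJ)/def2-SVP.

The 2-pyridyl member comes to a barrier of 13.9 kcal/mol in the gas phase, the hydrogen member to one of 17.9 kcal/mol: the 2-pyridyl member has the lower barrier, by 4.0 kcal/mol.

The barriers in a conductor-like polarizable continuum model of acetonitrile are 18.0 kcal/mol for the 2-pyridyl member and 19.5 kcal/mol for the hydrogen member; between the two lies a gap of 1.5 kcal/mol, the 2-pyridyl member being the lower.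

Set against the gas phase, the conductor-like model of acetonitrile moves the 2-pyridyl member's barrier by +4.1 kcal/mol and the hydrogen member's by +1.6 kcal/mol: the gap (the hydrogen member's barrier less the 2-pyridyl member's) goes from +4.0 kcal/mol to +1.5 kcal/mol and so moves by 2.5 kcal/mol.

Across 550 counted pairs of 320 reactions in this class, a barrier's move has a median size of 1.2 kcal/mol, a gap's move one of 0.5 kcal/mol, and eight of ten gaps move by no more than 0.9 kcal/mol; where the gap is called in the gas phase, in 355 pairs, the order holds in the conductor-like model of acetonitrile in 319, turns in none and is too close to call in 36; this pair is one of those counted.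

With a further pair of the class in view, the gap in the gas phase stands for the gap in the conductor-like model of acetonitrile, give or take 0.9 kcal/mol in eight cases of ten; the barriers themselves move at least twice as far: 1.2 kcal/mol in the median against 0.5 kcal/mol; these numbers are on the change of medium alone, not on how true the continuum model is.

For this pair the gap's move is 2.5 kcal/mol: beyond the 0.9 kcal/mol that covers eight cases of ten; and the order stands: the lower barrier is the 2-pyridyl member's in the gas phase and in the conductor-like model of acetonitrile.

How often such an estimate holds was counted on some computed cases of the class; for further cases it may hold less often.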